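In `[CH2:3]=[CH:5][CH2:1][O:7][C:6](=[CH2:9])c1ccco1` the furan ring stands directly on C6, and C6 also carries O7 and the methylene end C9, joined to it by a double bond. O7 is the link to a three-carbon chain: C1 is the methylene bonded to O7, C5 is the next carbon, and C3 is the methylene end, joined to C5 by a double bond. The two methylene ends C9 and C3 are thus the carbons that can meet, and they stand at the two ends of a chain of six atoms: C9, C6, O7, C1, C5, C3. The furan ring lies outside this chain, as a substituent on C6. The labelled reaction is `c1coc([C:6]([O:7][CH2:1][CH:5]=[CH2:3])=[CH2:9])c1>>c1coc([C:6](=[O:7])[CH2:9][CH2:3][CH:5]=[CH2:1])c1`. C9-C3 forms and O7-C1 breaks in the same step. C6-O7 rises to a double bond, and C1-C5 rises to a double bond. C9-C6 drops to a single bond, and C5-C3 drops to a single bond. All six of these bonds lie among the six reacting atoms, and the furan ring carries none of them. The product, `[CH2:1]=[CH:5][CH2:3][CH2:9][C:6](=[O:7])c1ccco1`, is a ketone with the furan ring on the carbonyl carbon C6 and a chain that ends in the double bond between C5 and C1.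

The two paths share reactant and product, and the labelled atoms play the same parts on both. The fork is a matter of shape alone: at the transition state the reacting atoms form a ring of six atoms, a boat on one path and a chair on the other. The progress of the bonds is followed by bond order, and bond orders are Wiberg bond orders in the IAO basis, at B3LYP-D3(BJ)/def2-SVP. How far has the breaking bond come at each transition state? How evenly do the changes run? And how high is each barrier?

Begin with the breaking bond on the boat path: O7-C1 has covered 55% of the way to its product bond order at the boat transition state. And the forming bond C9-C3? At the boat transition state, C9-C3 is less advanced than O7-C1. The chair path meets the same question. How far has O7-C1 come there? O7-C1 has covered 47% of the way to its product bond order at the chair transition state.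

What remains is the height of the two saddle points. Barriers are counted from the reactant at its lowest located minimum; unless something else is named they are given in electronic energy, in the gas phase, at ωB97M-V/def2-TZVP//B3LYP-D3(BJ)/def2-SVP. On that height, the calculation finds that going from the chair path to the boat path raises the barrier in electronic energy above the reactant at its lowest located minimum at ωB97M-V/def2-TZVP//B3LYP-D3(BJ)/def2-SVP in the gas phase by 4.9 kcal/mol, from 28.7 kcal/mol to 33.6 kcal/mol. The chair path is favoured over the boat path, of the paths computed. Between the two ends of the reaction, the reaction energy in electronic energy between the separate, relaxed molecules of the two sides at ωB97M-V/def2-TZVP//B3LYP-D3(BJ)/def2-SVP in the gas phase on the chair path, -20.8 kcal/mol, and that on the boat path, -20.8 kcal/mol, are about the same.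

Two questions remain on the transition states themselves. Where on the path do they stand? The transition state is central in both paths. How do the bonds compare in their shares of change? The two paths are about the same in the mean share of their change in bond order that the two forming and breaking bonds have made and the share of its change in bond order that C9-C3 has made, all at the transition state. What differs is the evenness of the change across the reacting bonds, and the measure for it is the synchronicity. The synchronicity at the chair transition state, 0.83, is larger than that at the boat transition state, 0.71. With the method that supplied the geometries, the barrier in electronic energy above the reactant at its lowest located minimum at B3LYP-D3(BJ)/def2-SVP in the gas phase on the boat path, 28.2 kcal/mol, is higher than that on the chair path, 24.3 kcal/mol.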